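`c1coc([C:8]([CH:2]=[CH2:5])=[O:3])c1.C1C[CH:1]=[CH:4]O1`

Note to self on the furyl vinyl ketone plus dihydrofuran case, forecast against calculation. On seeing the structures, the forecaster thought of a cycloaddition in which the enone would act as the four-atom piece and the ring double bond as the two-atom piece. The forecaster reasoned that the furyl group should pull the accepting orbital of the enone down, and that the ring oxygen of the other molecule should push its donating orbital up. The forecaster judged the given pairing of ends to be somewhat mismatched, because it thought the biggest donor weight would sit on C1 and the biggest acceptor weight on C5. For that reason it expected a barrier above that of a well-matched case. On geometry, the forecaster argued that the carbon-carbon contact should be the tighter one, since the terminal carbon of the enone would be the atom keenest to take up electron density. The oxygen end was expected to hang back at a clearly greater distance. With one contact far along and the other only engaged, the forecaster concluded that the transition state would be central on the path.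

Now the bookkeeping from the drawings. The whole step is `c1coc([C:8]([CH:2]=[CH2:5])=[O:3])c1.C1C[CH:1]=[CH:4]O1>>c1coc([C:8]2=[CH:2][CH2:5][C@@H:4]3OCC[C@@H:1]3[O:3]2)c1`. For names, partner A is `[CH2:5]=[CH:2][C:8](=[O:3])c1ccco1`, which bears C2, O3, C5 and C8, and partner B is `[CH:1]1=[CH:4]OCC1`, which bears C1 and C4. C5-C4 forms and O3-C1 forms, which closes a new six-membered ring fused to the five-membered ether ring. Within the enone, C5-C2 drops to a single bond, C2-C8 rises to a double bond and C8-O3 drops to a single bond. C4-C1 drops to a single bond as well. At the saddle point the reacting atoms make a ring of six, in the exo arrangement, and the path runs in one stage.

Geometry next. The optimised saddle point has a C5-C4 distance of 2.08 Å at the transition state. For this carbon-carbon contact, the forecast of 2.05 Å for C5-C4 came out 0.03 Å too short, which counts as a hit. At the oxygen end the same structure shows an O3-C1 distance of 2.08 Å. The forecast of 2.40 Å for O3-C1 came out 0.32 Å too long. For reference, the finished ring carries a C5-C4 distance of 1.54 Å at the product end of the path and an O3-C1 distance of 1.43 Å.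

How much bonding do these distances hold? A convention for what comes now: bond orders are Wiberg bond orders in the IAO basis and charges are IAO charges, at B3LYP-D3(BJ)/def2-SVP. By that count C5-C4 has made 44% of its change in bond order at the transition state, and O3-C1 has made 35% of its change in bond order. The calculation also says that on average the two forming bonds stand at 40% of their change in bond order. Regarding where the saddle point lies on the path, the blind forecast that the transition state would be central does not hold: this is an early transition state.

Electron flow between the two molecules is worth a line in these notes: partner B has given up 0.22 e of charge at the transition state. On the orbital side, the gap from the HOMO of partner A to the LUMO of partner B at B3LYP-D3(BJ)/def2-SVP, 7.6 eV, is larger than the gap from the HOMO of partner B to the LUMO of partner A at B3LYP-D3(BJ)/def2-SVP, 3.6 eV.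

Energies to finish, with the convention stated once: unless something else is named, an energy here is an electronic energy at PBE0-D3(BJ)/def2-TZVP on geometries from B3LYP-D3(BJ)/def2-SVP in the gas phase, and a barrier is counted from the complex of the two partners. Splitting the climb into parts, the 17.0 kcal/mol of electronic energy to distort partner A, the 11.4 kcal/mol of electronic energy to distort partner B and the electronic interaction energy of -10.5 kcal/mol between them add up to the barrier of 17.9 kcal/mol in electronic energy above the separated molecules at B3LYP-D3(BJ)/def2-SVP in the gas phase. Across the whole step the calculation finds a reaction energy in electronic energy between the minima at the two ends of the path at PBE0-D3(BJ)/def2-TZVP//B3LYP-D3(BJ)/def2-SVP in the gas phase that comes to -25.4 kcal/mol. The climb itself comes out as a barrier of 24.4 kcal/mol in electronic energy above the complex of the two partners at PBE0-D3(BJ)/def2-TZVP//B3LYP-D3(BJ)/def2-SVP in the gas phase. Set against that number, the blind forecast of 21.0 kcal/mol for the barrier in electronic energy above the complex of the two partners at PBE0-D3(BJ)/def2-TZVP//B3LYP-D3(BJ)/def2-SVP in the gas phase came out 3.4 kcal/mol too low.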